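What can be read off the drawings before any number is asked for? The diene of the first member is `C[C:1]([CH:9]=[CH2:5])=[CH2:3]`, that of the second `Cl[C:1]([CH:9]=[CH2:5])=[CH2:3]`, and both meet the same nitroalkene, `C[C:8]([N+](=O)[O-])=[CH2:2]`. The group that varies sits on C1. C1 itself takes on no new bond, but it is joined to C3, and C3 is one end of the new bond C3-C8. C8 carries the nitro group and a methyl group. At the other side C5-C2 forms between two methylene ends. The product of the methyl member is `CC1=CCC[C@@](C)([N+](=O)[O-])C1`, a six-membered ring.

What would one guess from this alone? The forecaster reasoned that a methyl group on C1 would push the diene toward the opposite orientation and so work against this one. It thought that chlorine would direct with a weaker hand and would make the diene softer toward its partner. The forecaster expected the chloro member to have the lower barrier, by a slim margin.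

Before any energy can be weighed its convention has to be known: energies are given in electronic energy at ωB97M-V/def2-TZVP//B3LYP-D3(BJ)/def2-SVP in the gas phase, unless something else is named, and a barrier is counted from the separated molecules. On the order of the two barriers, the blind forecast that the chloro member would have the lower barrier does not hold: the barrier in electronic energy above the separated molecules at ωB97M-V/def2-TZVP//B3LYP-D3(BJ)/def2-SVP in the gas phase for the methyl member, 17.3 kcal/mol, is lower than that for the chloro member, 18.6 kcal/mol. As to the size of the gap, the blind forecast of 1.2 kcal/mol for the gap by which the chloro member would lie below the other, both barriers taken in electronic energy above the separated molecules at ωB97M-V/def2-TZVP//B3LYP-D3(BJ)/def2-SVP in the gas phase, came out 2.5 kcal/mol too large. The barrier in electronic energy above the separated molecules at ωB97M-V/def2-TZVP//B3LYP-D3(BJ)/def2-SVP in the gas phase of the chloro member lies 1.3 kcal/mol above that of the methyl member.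

What has to be known next is how each saddle point looks, and for that a yardstick is needed: the bond orders are of Wiberg's kind, in the IAO basis and the charges are IAO charges, at B3LYP-D3(BJ)/def2-SVP. The changed group stands beside C3. The bond to ask about is C3-C8, and at the transition state of the methyl member, C3-C8 is less advanced than C5-C2. How evenly do the bonds change in each case? In the calculation the synchronicity at the transition state of the methyl member, 0.66, is smaller than that at the transition state of the chloro member, 0.74. Where along the path do the saddle points lie? The computed bond orders say that the transition state is early in both members. Much else can be set side by side at once: the two members are about the same in the mean share of their change in bond order that the two forming bonds have made, the charge on C5, the charge on C3, the charge on C2 and the charge on C8, all at the transition state. Where does the step end? There the reaction energy in electronic energy between the separate, relaxed molecules of the two sides at ωB97M-V/def2-TZVP//B3LYP-D3(BJ)/def2-SVP in the gas phase for the methyl member, -50.5 kcal/mol, and that for the chloro member, -50.5 kcal/mol, are about the same. How does the comparison look at the level of the geometries themselves? There the barrier in electronic energy above the separated molecules at B3LYP-D3(BJ)/def2-SVP in the gas phase for the chloro member, 11.5 kcal/mol, is higher than that for the methyl member, 9.2 kcal/mol.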